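`CC[C:4]#[N+:5][CH2-:6].C[Si](C)(C)[C:7]#[CH:8]`

What does exchanging the tert-butyl group on C7 for a trimethylsilyl group do to the barrier of this ring-forming step, and what differs at the transition state?

Both reactions start from the same molecule, `CC[C:4]#[N+:5][CH2-:6]`, and both join it to a terminal alkyne. The trimethylsilyl member runs as `CC[C:4]#[N+:5][CH2-:6].C[Si](C)(C)[C:7]#[CH:8]>>CC[C:4]1=[N:5][CH2:6][CH:8]=[C:7]1[Si](C)(C)C`, the tert-butyl member as `CC[C:4]#[N+:5][CH2-:6].CC(C)(C)[C:7]#[CH:8]>>CC[C:4]1=[N:5][CH2:6][CH:8]=[C:7]1C(C)(C)C`. In both, C4-C7 and C6-C8 are the two bonds that form, C7-C8 and C4-N5 end as double bonds and C6-N5 ends as a single bond. Each product is a five-membered ring.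

One thing differs: the group on C7. That carbon gains a bond in the step, and the change sits directly on it: silicon is attached to C7 in one member, the central carbon of the tert-butyl group in the other. C8 carries its hydrogen in both.

The questions are these. How high is the barrier in each member? How far has C4-C7 come at the transition state, and how far C6-C8? What charge sits on C7 and on C8?

What follows is electronic energy at ωB97M-V/def2-TZVP on geometries from B3LYP-D3(BJ)/def2-SVP in the gas phase, with each barrier counted from the separated molecules, wherever nothing else is named. On that footing, from the tert-butyl member to the trimethylsilyl member the barrier in electronic energy above the separated molecules at ωB97M-V/def2-TZVP//B3LYP-D3(BJ)/def2-SVP in the gas phase goes down by 2.8 kcal/mol, from 8.2 kcal/mol to 5.4 kcal/mol. Set next to it, the barrier in electronic energy above the separated molecules at B3LYP-D3(BJ)/def2-SVP in the gas phase for the trimethylsilyl member, 2.4 kcal/mol, is lower than that for the tert-butyl member, 6.0 kcal/mol.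

Now the transition states. The charges are IAO charges and the bond orders are of Wiberg's kind, in the IAO basis, at B3LYP-D3(BJ)/def2-SVP. The transition state is early in both members. The changed group stands on C7. The bond to ask about is C4-C7, then C6-C8. Taking the two in turn for the tert-butyl structure, at the transition state of the tert-butyl member, C6-C8 and C4-C7 are about equally far along. Across the pair, the two members are about the same in the share of its change in bond order that C4-C7 has made, the share of its change in bond order that C6-C8 has made, the charge on C4 and the charge on C6, all at the transition state. At the end of the path, the reaction energy in electronic energy between the separate, relaxed molecules of the two sides at ωB97M-V/def2-TZVP//B3LYP-D3(BJ)/def2-SVP in the gas phase for the trimethylsilyl member, -89.9 kcal/mol, is higher than that for the tert-butyl member, -94.0 kcal/mol.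

Back at the saddle points, the two carbons of the alkyne remain. C7 carries the group. The charge on C7 at the transition state of the tert-butyl member, -0.06 e, is more positive than that at the transition state of the trimethylsilyl member, -0.35 e. Then comes the carbon with the hydrogen: the charge on C8 at the transition state of the trimethylsilyl member, -0.22 e, is more positive than that at the transition state of the tert-butyl member, -0.27 e.

Does the charge on C8 go along with the barrier in this pair?

In this pair the lower barrier in electronic energy above the separated molecules at ωB97M-V/def2-TZVP//B3LYP-D3(BJ)/def2-SVP in the gas phase goes with the less negative charge on C8 at the transition state.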